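At the reactant end of the path stands `N[C:1](=O)[CH:2](O)[CH:8]=[O:9]`. C1 is the carbonyl carbon of the amide group. It is bonded to C2, which bears a hydroxyl group and a hydrogen. C2 in turn carries the aldehyde carbon C8, and C8 is double-bonded to O9.

The product is `N[C:1](=O)[O:9]/[CH:8]=[CH:2]/O`. Here C1 hangs on O9, and a double bond is drawn between C8 and C2. So the amide carbon has moved from one end of a chain of three atoms to the other. C1-O9 forms. C1-C2 breaks. In the drawn structures C8-C2 rises to a double bond and C8-O9 drops to a single bond. The reacting atoms C1, C2, C8 and O9 form a ring of four atoms at the transition state.

Three things are open. Where on the path does the transition state lie? Does the amide carbon let go of C2 and take hold of O9 in one motion, or does one event come before the other? How high is the barrier?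

Two conventions are needed to follow the path. For the energies, unless something else is named, an energy here is an electronic energy at B3LYP-D3(BJ)/def2-SVP in the gas phase, and a barrier is counted from the minimum at the reactant end of the path. For the bonds, bond orders are Wiberg bond orders in the IAO basis.

What to look at near the start of the stretch is the pair of distances from C1: the one to its present partner C2, and the one across the chain to O9. In the calculation, at 1% of the stretch of the path in which the bonds change the electronic energy at B3LYP-D3(BJ)/def2-SVP in the gas phase is 25.1 kcal/mol above the minimum at the reactant end of the path, with C1-O9 at 2.69 Å (bond order 0.02), C1-C2 at 1.67 Å (0.81).

The next thing to watch is the top of the profile. There the question is how much bonding C1 still has on either side. The computed path shows that at 67% of that stretch the energy is 74.4 kcal/mol, with C1-O9 at 1.94 Å (bond order 0.25), C1-C2 at 2.46 Å (0.10).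

This point is the saddle point itself: the transition state lies at 67% of the stretch of the path in which the bonds change. That settles the question of place.

How high is it, then? The path's own top corresponds to a 74.4 kcal/mol barrier in electronic energy above the minimum at the reactant end of the path at B3LYP-D3(BJ)/def2-SVP in the gas phase. A single-point energy on the same geometries yields a 77.5 kcal/mol barrier in electronic energy above the minimum at the reactant end of the path at ωB97M-V/def2-TZVP//B3LYP-D3(BJ)/def2-SVP in the gas phase.

There remains the question of sequence for the two bonds at the amide carbon. Each bond has a mark on the path where its change reaches the midpoint. For the bond to carbon, C1-C2 is half changed at 26% of the stretch of the path in which the bonds change. For the bond to oxygen, C1-O9 is half changed at 77% of that stretch. As for the sequence, along the path C1-C2 changes before C1-O9.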